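`CC[C:6](C)=[N+:1]=[N-:3].C[C:7]#[C:4]C(F)(F)F`

Look at the two structures with me and take the forecaster's first thought: the forecaster reasoned that the diazo compound would add across the triple bond in a single event. What can you read off the drawing yourself? C6 bears an ethyl and a methyl group and is joined to N1, which is joined to N3. C4 bears the trifluoromethyl group and C7 a methyl group. In the product C6-C4 forms and N3-C7 forms, and a ring of five atoms results.

How did the forecaster get from there to a barrier? The forecaster argued that the two alkyl groups would push electron density onto C6 and make it the nucleophilic end. It reasoned that the trifluoromethyl group would pull the empty orbital of the alkyne toward C4, which is probably mistaken, since that group usually makes this orbital larger on the far carbon, here C7. With such a pairing the forecaster expected a small frontier gap, and it expected some extra cost from the two alkyl groups as C6 rehybridises. The barrier should therefore come out under that of the unsubstituted parent pair, in the forecaster's view.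

And the geometry? The forecaster thought that the carbon-carbon contact would be the tighter of the two at the saddle point, and it expected the nitrogen-carbon contact to be noticeably longer. Since it expected a strong release of energy and long new bonds, the forecaster concluded that the saddle point would lie early on the path.

Now to the calculation, and names come first: partner A is `CC[C:6](C)=[N+:1]=[N-:3]`, which bears N1, N3 and C6, and partner B is `C[C:7]#[C:4]C(F)(F)F`, which bears C4 and C7. What kind of path joins them? In the computed profile the path runs in one stage, and the saddle point has a single imaginary frequency of 343i cm-1. Within that mode C6-C4 makes up 51% of the stretching of the two forming bonds in the imaginary mode, and N3-C7 makes up 49% of the stretching of the two forming bonds in the imaginary mode.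

Where do the reacting atoms stand at that point? The optimised structure has C6-C4 at 2.36 Å at the transition state. The forecast of 2.25 Å for C6-C4 was 0.11 Å too short, which counts as a hit. For scale, the finished ring shows C6-C4 at 1.51 Å at the product end of the path. Turn to the other contact, and you find N3-C7 at 2.31 Å at the transition state. On this distance, the forecast of 2.55 Å for N3-C7 was 0.24 Å too long. Once the ring is closed the calculation has N3-C7 at 1.44 Å at the product end of the path.

How far have the bonds come? A convention is needed here: by bond order is meant the Wiberg bond order in the IAO basis, by charge the IAO charge, at B3LYP-D3(BJ)/def2-SVP. With that settled, the bond order of C6-C4 at the transition state, 0.24, and that of N3-C7, 0.24, are about the same. In terms of progress, C6-C4 has made 24% of its change in bond order at the transition state, and N3-C7 has made 22% of its change in bond order. The bonds that give way are next: you see a bond order of 2.48 for C4-C7, a bond order of 1.32 for C6-N1 and a bond order of 2.27 for N1-N3. Does charge move between the molecules? It does: partner A has given up 0.17 e of charge at the transition state, and partner B has taken up 0.17 e of charge at the transition state. As for the place of the saddle point on the path, the blind forecast that the transition state would be early holds: the saddle point is early.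

What about the energies? Another convention before any of them: barriers are counted from the complex of the two partners; unless something else is named they are given in electronic energy, in the gas phase, at ωB97M-V/def2-TZVP//B3LYP-D3(BJ)/def2-SVP. Across the whole step the calculation finds a -58.2 kcal/mol reaction energy in electronic energy between the minima at the two ends of the path at ωB97M-V/def2-TZVP//B3LYP-D3(BJ)/def2-SVP in the gas phase. Does the medium matter for the climb? For acetonitrile, going from the gas phase to the SMD (solvation model based on density) continuum model of acetonitrile at B3LYP-D3(BJ)/def2-SVP, in electronic energy, moves the barrier, counted from the complex of the two partners, by 0.2 kcal/mol, which counts as about the same. For toluene, going from the gas phase to the SMD (solvation model based on density) continuum model of toluene at B3LYP-D3(BJ)/def2-SVP, in electronic energy, moves the barrier, counted from the complex of the two partners, by 0.4 kcal/mol, which counts as about the same. How high is the climb itself? The geometry's own method yields a barrier of 11.6 kcal/mol in electronic energy above the complex of the two partners at B3LYP-D3(BJ)/def2-SVP in the gas phase. The reference method then puts it at a barrier of 13.1 kcal/mol in electronic energy above the complex of the two partners at ωB97M-V/def2-TZVP//B3LYP-D3(BJ)/def2-SVP in the gas phase. The blind forecast of 13.0 kcal/mol for the barrier in electronic energy above the complex of the two partners at ωB97M-V/def2-TZVP//B3LYP-D3(BJ)/def2-SVP in the gas phase was 0.1 kcal/mol too low, which counts as a hit.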